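`C[C:6]([CH3:5])=[CH:9][C-:10](C)[N+:3]#[C:1]C1CCC1`

The bonds to be made and broken are H5-C1, which forms, and H5-C5, which breaks, in the reaction `C[C:6]([CH3:5])=[CH:9][C-:10](C)[N+:3]#[C:1]C1CCC1>>C[C:6](=[CH2:5])/[CH:9]=[C:10](C)\[N:3]=[CH:1]\C1CCC1`. The step drawn here, read from left to right, is a [1,6] shift of hydrogen from a methyl group, cis to the dipole on the far carbon of the vinyl group, to the nitrile carbon of a C-vinyl nitrile ylide, giving a 2-azatriene. In the ylide, C5 is a methyl carbon on C6, and H5 is one of its three hydrogens. C6 carries a second methyl group and is double-bonded to C9, which bears one hydrogen. C9 is joined by a single bond to C10, the carbon with a methyl group and the formal negative charge. C10 is attached to N3, the atom with the formal positive charge, and N3 is triply bonded to C1, which also bears a cyclobutyl ring. As drawn, C5-C6 rises to a double bond, C6-C9 drops to a single bond, and C9-C10 rises to a double bond. The product carries no formal charges: C5 is now a terminal methylene carbon, C1 bears the former H5, and a carbon-nitrogen double bond stands in place of the triple bond. Counted from the reactant at its lowest located minimum: electronic energies, gas phase, geometries from B3LYP-D3(BJ)/def2-SVP throughout. This step's barrier is 12.5 kcal/mol at B3LYP/def2-SVP and 11.4 kcal/mol at B3LYP-D3(BJ)/def2-SVP: it moves by -1.1 kcal/mol. The 166 steps of its class computed alike show -1.9 kcal/mol in the median for that change, eight of ten between -3.2 kcal/mol and -0.7 kcal/mol: this step lies inside that span. The class's median added to the barrier at B3LYP/def2-SVP estimates the barrier at B3LYP-D3(BJ)/def2-SVP for a next step computed alike, 1.3 kcal/mol being the allowance: no fewer than eight of ten counted steps lay within the allowance. If nothing is added, this step's barrier at B3LYP/def2-SVP is 1.1 kcal/mol off the one at B3LYP-D3(BJ)/def2-SVP; adding the median gives 10.6 kcal/mol and leaves 0.8 kcal/mol: within the allowance. The 166 steps counted do not include this step.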